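`[H]/[O+:3]=[C-:8]/[CH:4]=C\C`

Two bonds to one hydrogen define this step: C8-H4 forms and C4-H4 breaks. The reactant is `[H]/[O+:3]=[C-:8]/[CH:4]=C\C`, drawn with a formal negative charge on C8 and a formal positive charge on O3; the product is `CC=[C:4]=[CH:8][OH:3]`, in which both formal charges are gone. H4 starts on C4, the carbon next to C8, and ends on C8 itself. C4 and C8 are bonded to each other in the reactant and in the product. The reacting atoms C4, H4 and C8 form a ring of three atoms at the transition state. The drawn structures show two further changes in the skeleton: C8-O3 drops to a single bond, and C8-C4 rises to a double bond. In the product C4 is the middle carbon of two cumulated double bonds.

What the drawings leave open can be put as four questions. Where along the path does the transition state lie? How high is it? Where do the two bonds to H4 each reach the midpoint of their change? Does the path hold anything apart from a single passage over one saddle point?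

Two conventions are needed for the discussion. For the energies, barriers are counted from the minimum at the reactant end of the path; unless something else is named they are given in electronic energy, in the gas phase, at B3LYP-D3(BJ)/def2-SVP. For the bonding, by bond order is meant the Wiberg bond order in the IAO basis.

The place to look near the reactant end is H4 and its distances to the two carbons. In the calculation, 9% into the stretch of the path in which the bonds change, the electronic energy at B3LYP-D3(BJ)/def2-SVP in the gas phase stands at 18.1 kcal/mol above the minimum at the reactant end of the path; C8-H4 is 1.87 Å long (bond order 0.07), C4-H4 is 1.12 Å long (0.84).

The next thing to follow is the position of H4 between C4 and C8 at the top of the profile. Here the transition state lies at 59% of the stretch of the path in which the bonds change, and judged by how far the bond changes have come, the transition state is central. At the saddle point itself the structure is this: 59% into the stretch of the path in which the bonds change, the electronic energy at B3LYP-D3(BJ)/def2-SVP in the gas phase stands at 32.9 kcal/mol above the minimum at the reactant end of the path; C8-H4 is 1.34 Å long (bond order 0.44), C4-H4 is 1.32 Å long (0.45).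

The midpoints of the two bond changes are located separately by the calculation. On the side of the new bond, C8-H4 is half changed at 61% of the stretch of the path in which the bonds change. On the side of the old bond, C4-H4 is half changed at 58% of that stretch. As to the overall form of the profile, the path runs in one stage.

The height of the saddle point comes out as a barrier of 32.9 kcal/mol in electronic energy above the minimum at the reactant end of the path at B3LYP-D3(BJ)/def2-SVP in the gas phase. A single-point evaluation on the same geometries yields a barrier of 34.3 kcal/mol in electronic energy above the minimum at the reactant end of the path at ωB97M-V/def2-TZVP//B3LYP-D3(BJ)/def2-SVP in the gas phase.

What remains is the product side, where the matter of interest is again the pair of distances from H4 to C8 and to C4, now with the hydrogen beyond the saddle point. Close to the end of the stretch, 94% into the stretch of the path in which the bonds change, the electronic energy at B3LYP-D3(BJ)/def2-SVP in the gas phase stands at 9.9 kcal/mol above the minimum at the reactant end of the path; C8-H4 is 1.14 Å long (bond order 0.85), C4-H4 is 1.72 Å long (0.06).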